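`CC[C:5]#[N+:4][O-:6].C[C:1]#[C:2]CO`

When only the group on C2 of the alkyne changes, which other quantity moves along with the barrier? Take the hydroxymethyl member as drawn: `CC[C:5]#[N+:4][O-:6].C[C:1]#[C:2]CO>>CC[c:5]1[n:4][o:6][c:2](CO)[c:1]1C`. One molecule, `CC[C:5]#[N+:4][O-:6]`, is the same in all six members, with an ethyl group on C5 and N4 standing between C5 and O6. The other molecule here is the alkyne `C[C:1]#[C:2]CO`. Two bonds form, C5-C1 and O6-C2, and the reacting atoms form a ring of five atoms at the transition state. The product is `CC[c:5]1[n:4][o:6][c:2](CO)[c:1]1C`, a five-membered ring with C2 bonded to O6.

In every member C1 bears a methyl group and takes up C5. The change sits on the neighbouring carbon, C2, the atom that takes up O6. The members fall into two groups by the atom bonded to C2. In the methoxy, methylthio and bromo members that atom is oxygen, sulfur and bromine. In the hydroxymethyl, methoxymethyl and ethyl members it is a methylene carbon. That carbon bears an oxygen in the hydroxymethyl and methoxymethyl members and a methyl carbon in the ethyl member. The hydroxymethyl and methoxymethyl members differ at the end of the chain alone, with a hydrogen on the oxygen in one and a methyl group in the other.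

How high is the climb in each case? The level is ωB97M-V/def2-TZVP//B3LYP-D3(BJ)/def2-SVP in the gas phase, the energies are given in electronic energy and a barrier is counted from the separated molecules, unless something else is named. For the two members with an oxygen on the methylene carbon, the calculation has it that the barrier in electronic energy above the separated molecules at ωB97M-V/def2-TZVP//B3LYP-D3(BJ)/def2-SVP in the gas phase for the hydroxymethyl member, 14.0 kcal/mol, is lower than that for the methoxymethyl member, 15.7 kcal/mol. Next come the methylthio and bromo members, where the barrier in electronic energy above the separated molecules at ωB97M-V/def2-TZVP//B3LYP-D3(BJ)/def2-SVP in the gas phase for the methylthio member, 17.5 kcal/mol, and that for the bromo member, 18.3 kcal/mol, are about the same. That leaves the methoxy and ethyl members, and here the barrier in electronic energy above the separated molecules at ωB97M-V/def2-TZVP//B3LYP-D3(BJ)/def2-SVP in the gas phase for the ethyl member, 17.1 kcal/mol, is higher than that for the methoxy member, 15.8 kcal/mol. Across all six, the computed values span a range of 4.3 kcal/mol between the lowest and the highest value of the barrier in electronic energy above the separated molecules at ωB97M-V/def2-TZVP//B3LYP-D3(BJ)/def2-SVP in the gas phase in the series.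

Now for the bonds themselves, with one word on terms: by bond order is meant the Wiberg bond order in the IAO basis, by charge the IAO charge, at B3LYP-D3(BJ)/def2-SVP. How far along the path does the saddle point stand? The transition state is early in all six members. Which of the two new bonds has come further, C5-C1 or O6-C2? For two members there is a clear answer: C5-C1 and O6-C2 are about equally far along at the transition state of the bromo member, and C5-C1 and O6-C2 are about equally far along at the transition state of the ethyl member.

The bond to the carbon that carries the changing group comes up next, and the optimised structures put it, in rising order of the length of O6-C2 at the transition state: the bromo member, 2.33 Å, and the methoxymethyl member, 2.34 Å, and the ethyl member, 2.35 Å, about the same; the hydroxymethyl member, 2.43 Å; the methoxy member, 2.52 Å; the methylthio member, 2.57 Å. Does the O6-C2 distance at the transition state go along with the barrier? Among the six members, in five of the nine pairs that differ in both, the lower barrier in electronic energy above the separated molecules at ωB97M-V/def2-TZVP//B3LYP-D3(BJ)/def2-SVP in the gas phase goes with the longer O6-C2 distance at the transition state, in the other four with the shorter: the two do not go one way together; in three further pairs the barrier differs though that distance does not. Now the charges, beginning with C1, the carbon that bears the methyl group. In rising order of the charge on C1 at the transition state: the methoxy member, -0.16 e; the ethyl member, -0.10 e, and the bromo member, -0.08 e, and the hydroxymethyl member, -0.08 e, and the methoxymethyl member, -0.08 e, and the methylthio member, -0.08 e, about the same. On C2 itself the calculation has -0.02 e on C2 at the transition state of the hydroxymethyl member, -0.04 e on C2 at the transition state of the methoxymethyl member and -0.21 e on C2 at the transition state of the methylthio member. The remaining three members carry -0.17 e on C2 at the transition state of the bromo member, 0.16 e on C2 at the transition state of the methoxy member and -0.01 e on C2 at the transition state of the ethyl member. Does the charge on C2 at the transition state go along with the barrier? Among the six members, in eight of the ten pairs that differ in both, the lower barrier in electronic energy above the separated molecules at ωB97M-V/def2-TZVP//B3LYP-D3(BJ)/def2-SVP in the gas phase goes with the more positive charge on C2 at the transition state, in the other two with the more negative; in two further pairs the barrier differs though that charge does not.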